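The two molecules as drawn are a three-atom chain, carbon, nitrogen, nitrogen, with a formal positive charge on the middle nitrogen and a formal negative charge on the terminal one, and an alkene whose inner carbon bears an acetylated methylamino group.

`[CH:2]#[N+:1][NH-:5].CC(=O)N(C)[CH:3]=[CH2:8]>>CC(=O)N(C)[C@H:3]1[NH:5][N:1]=[CH:2][CH2:8]1`

Two bonds form, C2-C8 and N5-C3, and a five-membered ring with one carbon-nitrogen double bond closes. In the calculation the reactant end of the path is one complex in which the two partners lie side by side.

Reactant end of the path, transition state, product end: in that order, the Wiberg orders (IAO basis, at B3LYP-D3(BJ)/def2-SVP) of the bonds that change: C2-C8 0.00, 0.33, 1.01; N5-C3 0.00, 0.13, 0.97; C2-N1 2.24, 2.03, 1.83; C8-C3 1.83, 1.56, 0.98; N1-N5 1.55, 1.48, 1.11.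

C2-C8 joins the terminal carbon of the chain to the unsubstituted methylene end of the alkene, whereas N5-C3 joins the terminal nitrogen to the alkene carbon that carries the amide nitrogen. By the computed orders, among the bonds that form or break the one furthest along at the transition state is C2-C8, which forms, at 32% of its change in bond order; the one least far along is N5-C3, which forms, at 14%. C2-C8 makes up 86% of the stretching of the two forming bonds in the transition state's imaginary mode (345i cm-1): the largest share.

In e, and once more in the order reactant end of the path, transition state, product end, the labelled atoms bear these IAO charges, at B3LYP-D3(BJ)/def2-SVP: C2 -0.20, -0.16, -0.06; N1 0.18, 0.06, -0.17; N5 -0.41, -0.44, -0.28; C8 -0.38, -0.34, -0.29; C3 -0.03, -0.01, 0.08.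

N1 is the middle atom of the chain, drawn with the formal positive charge in the reactant and as the neutral imine nitrogen of the ring in the product, with C2 on one side and N5 on the other. According to the computed charges, the largest shift toward negative charge among the labelled atoms on the way to the transition state is N1's: 0.12 e. Of the whole shift in charge on the labelled atoms the larger part lies after the transition state. Added up over the changing bonds that end at one atom, the Wiberg orders at the reactant end of the path, at the transition state and at the product end come to: N1 (C2-N1 and N1-N5): 3.79, 3.51, 2.94, at the transition state neither lowest nor highest by as much as 0.10.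

For the ring closure between the chain and the vinyl group of the amide the calculation gives a barrier of 7.3 kcal/mol in electronic energy above the separated molecules at ωB97M-V/def2-TZVP//B3LYP-D3(BJ)/def2-SVP in the gas phase.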